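`C[C:2](C)=[S+:6][O-:7].CC(C)[C:8]#[C:3]C`

The ring of five atoms in which the bonds change runs C2, S6, O7, C3, C8 and back to C2, and the reaction as drawn is `C[C:2](C)=[S+:6][O-:7].CC(C)[C:8]#[C:3]C>>CC(C)[C:8]1=[C:3](C)[O:7][S:6][C:2]1(C)C`.

The step drawn here, read from left to right, is a 1,3-dipolar cycloaddition of a sulfine (a thiocarbonyl oxide) to an alkyne.

What are the two molecules on the left? The sulfine is a chain of three atoms: C2 is double-bonded to S6, S6 bears a formal positive charge, and O7, singly bonded to S6, bears a formal negative charge. Two methyl groups sit on C2. The alkyne has different groups at its two ends: a methyl group on C3 and an isopropyl group on C8.

What stands on the right? There is one molecule, with no formal charges, and its five-membered ring holds sulfur and oxygen side by side.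

Which bonds are new? Two bonds form. C2-C8 joins the carbon of the sulfine to the alkyne carbon with the isopropyl group, and O7-C3 joins the oxygen of the sulfine to the alkyne carbon with the methyl group.

Which bonds are gone? No bond breaks as drawn, and two lose order instead. C2-S6 drops to a single bond, and C8-C3, triple on the left, is a double bond inside the ring on the right.

Each reaction energy is the difference between the separate, relaxed molecules of the two sides: what the product side has, less what the reactant side has; the level is B3LYP-D3(BJ)/def2-SVP in the gas phase, for geometries and harmonic frequencies too; the class is one in which two molecules become one; free energies are for ideal gases at 298.15 K, each species at 1 atm. This step has an electronic reaction energy of -54.8 kcal/mol; in free energy it stands at -36.0 kcal/mol: a correction of +18.8 kcal/mol. The entropy term alone comes to +15.8 kcal/mol: the product is one molecule where two moved and turned freely, and that motion is now vibration; the rest of the correction, +3.0 kcal/mol, is zero-point energy and thermal enthalpy. Taking every class together, over 22,021 computed steps in which two molecules become one, none larger than 28 non-hydrogen atoms, the correction has a median of +18.1 kcal/mol, and four in five lie between +16.1 kcal/mol and +19.7 kcal/mol; a step of an unknown class can go by this: add 18.1 kcal/mol to its electronic reaction energy, give or take 2.0 kcal/mol. That count is mostly of cycloadditions, though, and a whole class of any kind can lie outside its margin, often at about 15 kcal/mol. Counting this class alone, 679 steps give a median correction of +17.8 kcal/mol, four in five between +16.3 kcal/mol and +19.2 kcal/mol; this step lies inside that range. With the class known, add 17.8 kcal/mol to a further step's electronic reaction energy to get the one in free energy, with a margin of 1.5 kcal/mol, as far as that range reaches from the median; both margins are on the correction between the two kinds of energy, neither on the level's own error. On this step, by the count of molecules alone, -54.8 kcal/mol plus 18.1 kcal/mol gives -36.7 kcal/mol, 0.7 kcal/mol from the computed -36.0 kcal/mol: inside the count's margin of 2.0 kcal/mol. The class's rule yields -54.8 kcal/mol plus 17.8 kcal/mol, that is -37.0 kcal/mol, and leaves 1.0 kcal/mol to the computed -36.0 kcal/mol: inside the class's margin of 1.5 kcal/mol; the nearer estimate is the coarser one. The def2-SVP basis is too small for the bonds of oxidised sulfur. B3LYP-D3(BJ)/def2-SVP puts this step's electronic reaction energy too low: on the same geometries ωB97M-V/def2-TZVP gives -44.5 kcal/mol.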